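`COc1ccc([C:4]#[N+:1][S-:6])cc1.C[C:7]#[C:5]Br>>COc1ccc(-[c:4]2[n:1][s:6][c:7](C)[c:5]2Br)cc1`

`Fc1ccccc1[C:4]#[N+:1][S-:6].C[C:7]#[C:5]Br>>C[c:7]1[s:6][n:1][c:4](-c2ccccc2F)[c:5]1Br`

The pair shown is made of two reactions of a single class: from left to right as drawn, a 1,3-dipolar cycloaddition of a nitrile sulfide to an alkyne each time.

The 4-methoxyphenyl member and the 2-fluorophenyl member start from the same alkyne and use the same three-atom chain of the nitrile sulfide, C4, N1 and S6. The left-hand side of each holds two separate molecules. One is the nitrile sulfide, with C4 triply bonded to N1, N1 bonded to S6, a formal plus charge on N1 and a formal minus charge on S6. The other is the alkyne, with C5 carrying the bromine, C7 carrying the methyl group and a triple bond between them. The right-hand side of each holds one neutral molecule with a five-membered ring. Reading round that ring gives C4, N1, S6, C7 and C5. The new bonds on the right-hand side are C4-C5 and S6-C7. No atom leaves, and no pair of bonded atoms comes apart. C4-N1 and C5-C7 are no longer drawn as triple bonds; each is now a ring bond. The one group that changes is the aryl ring on C4. The 4-methoxyphenyl member has a methoxy group para to the ring carbon bonded to C4. The 2-fluorophenyl member has a fluorine on the ring carbon next to that carbon. On the left-hand side, this aryl group sits on the nitrile sulfide carbon. On the right-hand side, it sits on the ring carbon between N1 and C5. On both sides it sits directly on C4, an atom whose bonds change.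

Right-hand side less left-hand side, taken between the separate, relaxed molecules of the two sides: that is either member's reaction energy; neither the kind of energy nor the medium changes: each number is an electronic reaction energy in the gas phase; two reaction energies within 1.0 kcal/mol of each other are too close to call; otherwise the more negative one is named as the lower; the same structures, those optimised at B3LYP-D3(BJ)/def2-SVP, are used at both levels.

At M06-2X/def2-TZVP the reaction energy of the 4-methoxyphenyl member is -80.0 kcal/mol and that of the 2-fluorophenyl member -81.7 kcal/mol, so that the 2-fluorophenyl member lies 1.7 kcal/mol lower.

At ωB97M-V/def2-TZVP, -87.7 kcal/mol is computed as the reaction energy of the 4-methoxyphenyl member, -89.9 kcal/mol as that of the 2-fluorophenyl member; the two differ by 2.2 kcal/mol, with the 2-fluorophenyl member the lower.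

Subtracting the 4-methoxyphenyl member's reaction energy from the 2-fluorophenyl member's gives the energy of a formal exchange: the 2-fluorophenyl member's reaction forwards, the 4-methoxyphenyl member's backwards.

From M06-2X/def2-TZVP to ωB97M-V/def2-TZVP, -7.7 kcal/mol is the shift of the 4-methoxyphenyl member's reaction energy and -8.2 kcal/mol that of the 2-fluorophenyl member's; the difference between the two changes by 0.5 kcal/mol, from -1.7 kcal/mol to -2.2 kcal/mol.

From 281 reactions of this class 363 pairs were formed and counted: the median shift of a reaction energy is 7.0 kcal/mol in size, the median change of a difference 0.2 kcal/mol; eight in ten differences change by 0.6 kcal/mol or less; a lower member can be named at M06-2X/def2-TZVP in 195 pairs: at ωB97M-V/def2-TZVP the same member is lower in 185, the other in none, and the call is too close in 10; that count includes this pair.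

On a further pair from this class, no correction is applied: the difference at M06-2X/def2-TZVP is taken over at ωB97M-V/def2-TZVP, and eight times out of ten that misses by 0.6 kcal/mol or less; of the 195 ranked pairs the ranking survives in 185; the 0.2 kcal/mol of a difference compares with 7.0 kcal/mol for a reaction energy on its own: at least double; the 0.6 kcal/mol reflects how the differences scatter, not how accurate either level is.

For this pair the rule is off by 0.5 kcal/mol, a miss within the 0.6 kcal/mol that covers eight pairs in ten; at M06-2X/def2-TZVP as at ωB97M-V/def2-TZVP, the lower reaction energy belongs to the 2-fluorophenyl member.

How often such an estimate holds was counted on some computed cases of the class; for further cases it may hold less often.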